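First thought on seeing `C[C:4]1=[C:8](C(F)(F)F)[CH2:5][C:6](=[O:2])[CH2:9]1>>C[C:4]([C:8](C(F)(F)F)=[CH2:5])=[CH2:9].[C-:6]#[O+:2]`: the ring should open to a diene and the carbonyl carbon should leave as carbon monoxide.

Reading the drawing for myself: the ring has five atoms, C4, C8, C5, C6 and C9. C4 carries the methyl group and C8 the trifluoromethyl group, and these two carbons share the ring double bond. C6 is the carbonyl carbon with O2 on it, flanked by the two methylene carbons C5 and C9. So both breaking bonds, C5-C6 and C9-C6, run to the same atom. C5-C8 rises to a double bond. C4-C9 rises to a double bond as well, C8-C4 drops to a single bond, and C6-O2 rises to a triple bond. The methyl group and the trifluoromethyl group simply ride along on C4 and C8. What stands on the right of the arrow is the diene `C=C(C)C(=C)C(F)(F)F` and, beside it, `[C-]#[O+]`.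

The step drawn here, read from left to right, is a cheletropic loss of carbon monoxide from a cyclic ketone to a diene.

Now the forecaster's line on the barrier. The forecaster reasoned that neither substituent sat directly on a breaking bond, so the barrier should stay near that of the unsubstituted ring. The forecaster pictured the ring alkene pushing electrons into the cleaving bonds. It thought the trifluoromethyl group would draw density out of that alkene, and that this would raise the barrier slightly.

Then the geometry. The forecaster expected the carbon monoxide to leave on a nonlinear path tilted away from the electron-poorer terminus. It reasoned that the two breaking bonds would then be unequal. C5-C6 was expected to be the longer one, being nearer the trifluoromethyl group. Both should stretch well beyond a normal single bond. The forecaster concluded that such a heavily bond-breaking step would have a late transition state.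

Now the calculation, energy first. Barriers are counted from the reactant at its lowest located minimum; unless something else is named they are given in electronic energy with zero-point energy, in the gas phase, at ωB97M-V/def2-TZVP//B3LYP-D3(BJ)/def2-SVP. For the climb out of the ring the calculation gives a barrier in electronic energy with zero-point energy above the reactant at its lowest located minimum at ωB97M-V/def2-TZVP//B3LYP-D3(BJ)/def2-SVP in the gas phase that comes to 54.7 kcal/mol. The blind forecast of 46.0 kcal/mol for the barrier in electronic energy with zero-point energy above the reactant at its lowest located minimum at ωB97M-V/def2-TZVP//B3LYP-D3(BJ)/def2-SVP in the gas phase was 8.7 kcal/mol too low. For the step as a whole there is a 22.9 kcal/mol reaction energy in electronic energy with zero-point energy between the separate, relaxed molecules of the two sides at ωB97M-V/def2-TZVP//B3LYP-D3(BJ)/def2-SVP in the gas phase.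

Next, the two bonds to C6. The bond on the C8 side goes from C5-C6 at 1.53 Å at the reactant end of the path to C5-C6 at 2.08 Å at the transition state. The forecast of 2.15 Å for C5-C6 was 0.07 Å too long, which counts as a hit. The bond on the C4 side runs from C9-C6 at 1.53 Å at the reactant end of the path to C9-C6 at 2.16 Å at the transition state. The forecast of 2.02 Å for C9-C6 was 0.14 Å too short, which counts as a hit. Side by side, C9-C6 at the transition state, 2.16 Å, is longer than C5-C6, 2.08 Å. The forecast that C5-C6 would be the longer one does not hold.

Next, the electrons. By bond order is meant the Wiberg bond order in the IAO basis, by charge the IAO charge, at B3LYP-D3(BJ)/def2-SVP. The two breaking bonds stand at C5-C6 with a bond order of 0.43 at the transition state and C9-C6 with a bond order of 0.38. The chain from C5 to C9 carries C5-C8 with a bond order of 1.39, C4-C9 with a bond order of 1.43 and C8-C4 with a bond order of 1.34. The carbonyl end has C6-O2 with a bond order of 2.27. The leaving carbon pairs 0.39 e on C6 at the reactant end of the path with 0.22 e on C6 at the transition state.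

How far along is all this? C5-C6 has covered 56% of the way to its product bond order, and C9-C6 has covered 60% of the way to its product bond order. On average the two breaking bonds stand at 58% of their change in bond order. At the transition state, C9-C6 and C5-C6 are about equally far along, with a synchronicity of 0.96 at the transition state. The path runs in one stage. The blind forecast that the transition state would be late does not hold: the transition state is central.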